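Start from the drawing: `CC[N+:3](=[CH2:1])[O-:9].FC(F)(F)C[C:4]#[CH:5]>>CC[N:3]1[CH2:1][C:4](CC(F)(F)F)=[CH:5][O:9]1`. On the left, C1 is a bare methylene end, double-bonded to N3. N3 carries the ethyl group and a formal plus charge, and O9 on N3 carries the formal minus charge. On the right, C5 is the terminal alkyne carbon with its hydrogen, and C4 carries a methylene that links it to the trifluoromethyl group. C1-C4 forms and O9-C5 forms, so two new bonds close a five-membered ring of N3, C1, C4, C5 and O9. C1-N3 drops to a single bond, and the triple bond C4-C5 drops to a double bond.

As drawn, from left to right, this step is a 1,3-dipolar cycloaddition of a nitrone to an alkyne.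

From the structures one would expect no conjugating help at the alkyne, only the alkyl arm holding the trifluoromethyl group. The forecaster reasoned that this arm pulls electron density inductively from the alkyne. The forecaster judged that activation to be weak and expected a barrier a little below the limit for an unactivated alkyne. The forecaster expected the triple bond to gain stabilization on becoming a ring alkene, so the ring closure should land strongly downhill.

Time for energies. The level is ωB97M-V/def2-TZVP//B3LYP-D3(BJ)/def2-SVP in the gas phase, the energies are given in electronic energy and a barrier is counted from the separated molecules, unless something else is named. The saddle point stands at a barrier of 12.9 kcal/mol in electronic energy above the separated molecules at ωB97M-V/def2-TZVP//B3LYP-D3(BJ)/def2-SVP in the gas phase. Concerning the barrier, the blind forecast of 18.0 kcal/mol for the barrier in electronic energy above the separated molecules at ωB97M-V/def2-TZVP//B3LYP-D3(BJ)/def2-SVP in the gas phase came out 5.1 kcal/mol too high.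

Note to self: one saddle point has several correct barriers, so always name the kind of energy. Zero-point energy is the vibrational energy a molecule keeps even in its lowest vibrational state. With it included, the climb comes to a barrier of 14.3 kcal/mol in electronic energy with zero-point energy above the separated molecules at ωB97M-V/def2-TZVP//B3LYP-D3(BJ)/def2-SVP in the gas phase. Enthalpy comes next, with a barrier of 13.8 kcal/mol in enthalpy above the separated molecules at ωB97M-V/def2-TZVP//B3LYP-D3(BJ)/def2-SVP in the gas phase. Free energy then brings a barrier of 27.1 kcal/mol in free energy (harmonic, 1 atm) above the separated molecules at ωB97M-V/def2-TZVP//B3LYP-D3(BJ)/def2-SVP in the gas phase. Treating the low modes after Grimme gives a barrier of 27.9 kcal/mol in free energy (low modes after Grimme, 1 atm) above the separated molecules at ωB97M-V/def2-TZVP//B3LYP-D3(BJ)/def2-SVP in the gas phase. The standard state is the last switch, and the harmonic treatment ends at a barrier of 25.2 kcal/mol in free energy (harmonic, 1 M) above the separated molecules at ωB97M-V/def2-TZVP//B3LYP-D3(BJ)/def2-SVP in the gas phase. With the same switch, the Grimme treatment ends at a barrier of 26.0 kcal/mol in free energy (low modes after Grimme, 1 M) above the separated molecules at ωB97M-V/def2-TZVP//B3LYP-D3(BJ)/def2-SVP in the gas phase.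

Now where the step leads. The step ends on a reaction energy that comes to -44.3 kcal/mol in electronic energy between the minima at the two ends of the path at ωB97M-V/def2-TZVP//B3LYP-D3(BJ)/def2-SVP in the gas phase. The step also shows a reaction energy that comes to -42.9 kcal/mol in electronic energy between the minima at the two ends of the path at B3LYP-D3(BJ)/def2-SVP in the gas phase. The step also has a reaction energy that comes to -51.2 kcal/mol in electronic energy between the separate, relaxed molecules of the two sides at ωB97M-V/def2-TZVP//B3LYP-D3(BJ)/def2-SVP in the gas phase. The blind forecast of -42.0 kcal/mol for the reaction energy in electronic energy between the separate, relaxed molecules of the two sides at ωB97M-V/def2-TZVP//B3LYP-D3(BJ)/def2-SVP in the gas phase came out 9.2 kcal/mol too high.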